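Let us read the board from the left. In `C[N+:3](=[CH2:1])[N-:4]C(=O)C(F)(F)F` the nitrogen N3 stands in the middle: it carries a methyl group, a double bond to the methylene carbon C1 and a single bond to N4, and it holds the formal plus charge. N4 holds the formal minus charge and carries the trifluoroacetyl group, so the carbonyl carbon of that group stands right next to the negative nitrogen. In `CC(=O)[C:6](C)=[CH2:5]` the double bond joins the methylene end C5 to C6, and C6 carries a methyl group and an acetyl group. So one end of the alkene bears only hydrogens, and the other end bears two carbon substituents. The step as drawn reads `C[N+:3](=[CH2:1])[N-:4]C(=O)C(F)(F)F.CC(=O)[C:6](C)=[CH2:5]>>CC(=O)[C@:6]1(C)[N:4](C(=O)C(F)(F)F)[N:3](C)[CH2:1][CH2:5]1`.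

The step drawn here, read from left to right, is a 1,3-dipolar cycloaddition of an azomethine imine to an alkene.

Two bonds form: C1-C5 joins the two methylene carbons, and N4-C6 joins N4, with its trifluoroacetyl group, to the carbon with the acetyl group. C1-N3 drops to a single bond, and C5-C6 drops to a single bond. The product `CC(=O)[C@@:6]1(C)[CH2:5][CH2:1][N:3](C)[N:4]1C(=O)C(F)(F)F` has a five-membered ring with two neighbouring nitrogens in it. C6 keeps its methyl and acetyl groups there, N3 keeps its methyl group, and N4 keeps its trifluoroacetyl group.

We need two conventions before we go on. The level is B3LYP-D3(BJ)/def2-SVP in the gas phase, the energies are given in electronic energy and a barrier is counted from the complex of the two partners, unless something else is named. The charges are IAO charges and the bond orders are of Wiberg's kind, in the IAO basis.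

Three things are open: how high the climb is, how far each new bond has come at the top, and whether the two bonds change together or one after the other. Where does the transition state lie? 30% of the stretch of the path in which the bonds change lies before the transition state. We look at C1-C5 and N4-C6 there: at 30% of the stretch of the path in which the bonds change, the electronic energy at B3LYP-D3(BJ)/def2-SVP in the gas phase is 5.0 kcal/mol above the complex of the two partners, with C1-C5 at 2.16 Å (bond order 0.37), N4-C6 at 2.49 Å (0.16).

The climb comes out as a barrier of 5.0 kcal/mol at B3LYP-D3(BJ)/def2-SVP in the gas phase, in electronic energy, above the complex of the two partners. Beside it stands a barrier of 8.5 kcal/mol at ωB97M-V/def2-TZVP//B3LYP-D3(BJ)/def2-SVP in the gas phase, in electronic energy, above the complex of the two partners.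

The optimised transition state is endo, the reference group on the alkene being the acetyl group, which points to the side of the dipole's middle atom. It is also s-cis: the non-reacting carbonyl group on C6 has its oxygen on the same side of its bond to C6 as the double bond C5-C6.

How far have the two forming bonds come at that saddle point? At the transition state the two forming bonds stand, on average, at 26% of their change in bond order; under 40% counts as early and over 60% as late, so it is early; the per cent of the stretch measures something else, the place on the way. Which of C1-C5 and N4-C6 stands further on there? At the transition state, N4-C6 is less advanced than C1-C5.

And do the two bonds change together, or one after the other? Along the path C1-C5 changes before N4-C6. C1-C5 is half changed at 38% of the stretch of the path in which the bonds change, and N4-C6 is half changed at 65% of that stretch. The path has a single stage.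

Then we look again at C1-C5 and N4-C6: at 98% of the stretch of the path in which the bonds change, the electronic energy at B3LYP-D3(BJ)/def2-SVP in the gas phase is 28.1 kcal/mol below the complex of the two partners, with C1-C5 at 1.54 Å (bond order 0.98), N4-C6 at 1.65 Å (0.81).

From the point at 98% of that stretch the energy has 11.4 kcal/mol yet to fall to the minimum at the product end of the path. The step carries a reaction energy of -39.5 kcal/mol at B3LYP-D3(BJ)/def2-SVP in the gas phase, in electronic energy, between the minima at the two ends of the path.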